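In the reaction `C[C@@:9]1([CH:6]=O)[CH:4]=[CH:7][CH:5]=[C:2]1c1ccccc1Cl>>C[C:9]1=[CH:4][CH:7]=[CH:5][C@:2]1(c1ccccc1Cl)[CH:6]=O`, a methyl group and a formyl group share the ring carbon C9, and an ortho-chlorophenyl group sits on its ring neighbour C2. As drawn, from left to right, this step is a [1,5]-sigmatropic shift of an acyl group around a cyclopentadiene ring. The reactant has a carbocycle of five atoms, C9, C4, C7, C5 and C2 in ring order, closed by the single bond between C2 and C9. C9 is the one saturated ring carbon: its four neighbours are the methyl carbon, the formyl carbon C6, C4 and C2, and it bears no hydrogen. The ring double bonds are C4-C7 and C2-C5, joined through the single bond C5-C7. C4, C7 and C5 each bear one hydrogen, while C2 bears the aryl group. The chlorine stands on the aryl ring, on the carbon adjacent to the one bonded to C2. The acyl group here is the formyl group, attached through C6, and its carbon-oxygen double bond stands as drawn on both sides. C9 and C2 are directly bonded, so the formyl carbon changes its attachment between adjacent ring atoms. C6-C9 breaks and C6-C2 forms in the same step. Within the ring, C9-C4 rises to a double bond, C5-C7 rises to a double bond, C2-C5 drops to a single bond, and C7-C4 drops to a single bond. In the product, C2 is the saturated ring carbon and bears both the aryl group and the formyl group, while C9 keeps the methyl group and belongs to the new double bond to C4. Counted from the reactant at its lowest located minimum: electronic energies, gas phase, geometries from B3LYP-D3(BJ)/def2-SVP throughout. At B3LYP/def2-SVP this step's barrier is 15.2 kcal/mol, at B3LYP-D3(BJ)/def2-SVP 15.0 kcal/mol: a move by -0.2 kcal/mol. Over 136 steps of the class, computed alike, that change has a median of +0.4 kcal/mol; its middle eight tenths run from -0.3 kcal/mol to +1.2 kcal/mol: this step lies inside that span. A small median move, +0.4 kcal/mol: what counts on a next step of this class computed alike is the allowance, 0.8 kcal/mol around the barrier at B3LYP/def2-SVP with the median added: it held in eight of ten or more of these steps. On this step itself 15.2 kcal/mol with the median added gives 15.6 kcal/mol, 0.6 kcal/mol from the 15.0 kcal/mol at B3LYP-D3(BJ)/def2-SVP: within that allowance; taken as it is, the barrier at B3LYP/def2-SVP misses that at B3LYP-D3(BJ)/def2-SVP by 0.2 kcal/mol; this step is one of the 136 steps counted.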